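The bonds, the rings and every substituent stay the same on both sides of the step, and the start and end structures are drawn alike: `[CH3:7][c:6]1[n:1]([c:4](-[c:3]2ccc(F)cc2)cc1CN1CCN(CC1)C)-[c:10]1[c:9](ccc[cH:5]1)[CH3:8]`. The moving part is the bond N1-C10, which joins a pyrrole ring through its nitrogen to a benzene ring. The step is a turn about the bond linking two aromatic rings, through the plane. The pyrrole ring also carries a methylpiperazinylmethyl arm on a carbon away from the axis, and this arm takes no direct part in the passage. The source of both geometries and energies is a neural network potential, OrbMol v2. Next to the axis, C9 bears a methyl group, C5 bears a hydrogen, C4 bears an aryl ring and C6 bears a methyl group. The aryl ring is a fluorophenyl group joined through C3, and its fluorine stands para to the bond C4-C3. H5 is the hydrogen on C5, while H7 and H8 belong to the methyl groups on C6 and C9. Going through the plane brings C4 past C5 and C6 past C9. The drawing leaves several matters open. How far must the twist between the rings travel? Does the bond N1-C10 stretch on the way, and does the benzene ring tilt about it? Which atoms meet at each passing, and at what distance? What energy does the passage cost? The twist of one ring against the other is about 75° at the outset, 13° at the top and about 75° at the finish. The torsion C4-N1-C10-C9 is -176° at the top. The potential imitates ωB97M-V with def2-TZVPD. At the outset N1-C10 is 1.43 Å, at the top 1.45 Å, at the finish 1.43 Å. The angle N1-C10-C9 passes from 120° at the outset to 127° at the top and to 119° at the finish. Where C4 passes C5, C3···H5 closes to 2.14 Å at the top. Where C6 passes C9, the nearest approach is H7···H8 at 1.99 Å. The measure is gas-phase electronic energy, from the first minimum, if nothing else is said. The passage requires a climb of 34.1 kcal/mol in electronic energy to the saddle point and a free energy barrier of 36.4 kcal/mol at 298 K (low modes treated after Grimme). A single initial conformer underlies the barrier. The second minimum sits 1.1 kcal/mol above the first in electronic energy. The free energy of the step at 298 K comes to 0.9 kcal/mol. A second flat form, C4 beside C9, was left out.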